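`N[O:2][C:7](N)=O.C[CH:3]=[CH2:5]`

Notes to self on this step, so I can rebuild it later from the drawing alone. One partner is a small chain: an amino group on O2, and O2 bonded to the carbonyl carbon C7. C7 also carries the carbonyl oxygen and a second amino group. The other partner is propene: C3 bears the methyl group and a hydrogen, and it is double-bonded to the terminal methylene carbon C5.

The reaction as drawn is `N[O:2][C:7](N)=O.C[CH:3]=[CH2:5]>>C[C@H:3]([O:2]N)[CH2:5][C:7](N)=O`.

Reading the two sides against each other: C7-O2 breaks, C5-C7 forms, C3-O2 forms, and C3-C5 drops to a single bond. So two bonds form and one breaks. In the drawn product, C5 is a methylene group between C3 and C7, and C3 carries the methyl group, a hydrogen and O2. O2 keeps its amino group, and C7 keeps its carbonyl oxygen and its amino group. The reacting atoms C3, C5, C7 and O2 form a ring of four atoms at the transition state.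

What would one expect from these structures alone? The forecaster reasoned that a four-centre addition of this kind would be intrinsically costly. It argued that the breaking single bond would align poorly with the alkene double bond. It also thought that the two amino groups would lower the cost somewhat. The forecaster pictured a strongly polarised event. The carbonyl carbon C7 should attach to the terminal carbon C5, and positive charge should build on the methyl-bearing C3. O2 would then swing onto C3. The forecaster concluded that C5-C7 would develop earlier and that C3-O2 would lag behind. It inferred that the path would have two stages even with a single transition state. The transition state was expected to sit roughly midway.

Now the calculation, and some ground rules for its numbers. Unless something else is named, an energy here is an electronic energy at B3LYP-D3(BJ)/def2-SVP in the gas phase, and a barrier is counted from the complex of the two partners. The bond orders are of Wiberg's kind, in the IAO basis.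

Three distances are worth watching along the path: the gap between C5 and C7, the gap between C3 and O2, and the length of C7-O2. On the climb, at 23% of the stretch of the path in which the bonds change the electronic energy at B3LYP-D3(BJ)/def2-SVP in the gas phase is 47.2 kcal/mol above the complex of the two partners, with C5-C7 at 2.20 Å (bond order 0.17), C3-O2 at 2.12 Å (0.10), C7-O2 at 1.55 Å (0.75).

Where is the top? The transition state lies at 41% of the stretch of the path in which the bonds change. The saddle point carries a 56.2 kcal/mol barrier in electronic energy above the complex of the two partners at B3LYP-D3(BJ)/def2-SVP in the gas phase. Right beside it stands a 60.3 kcal/mol barrier in electronic energy above the complex of the two partners at ωB97M-V/def2-TZVP//B3LYP-D3(BJ)/def2-SVP in the gas phase. For the height, the blind forecast of 47.0 kcal/mol for the barrier in electronic energy above the complex of the two partners at B3LYP-D3(BJ)/def2-SVP in the gas phase was 9.2 kcal/mol too low. The blind forecast that the transition state would be central holds: judged by how far the bond changes have come, the transition state is central.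

Do the bonds change together or one after the other? C5-C7 reaches half of its change at 43% of the stretch of the path in which the bonds change; C3-O2 reaches half of its change at 50% of that stretch; C7-O2 reaches half of its change at 47% of that stretch. Turning to the sequence, the blind forecast that C5-C7 would change before C3-O2 along the path has the numbers leaning in its favour: they put C5-C7 ahead, though not by enough on every measure for a firm call. The forecast that the path would run in two stages does not hold: the path runs in one stage.

Next, the same three distances on the other side of the saddle point. There, at 76% of the stretch of the path in which the bonds change the electronic energy at B3LYP-D3(BJ)/def2-SVP in the gas phase is 27.4 kcal/mol above the complex of the two partners, with C5-C7 at 1.63 Å (bond order 0.87), C3-O2 at 1.68 Å (0.77), C7-O2 at 1.91 Å (0.25).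

The point at 76% of that stretch is not the path's end: its energy stands 36.7 kcal/mol above the minimum at the product end of the path. The whole step has a -9.3 kcal/mol reaction energy in electronic energy between the minima at the two ends of the path at B3LYP-D3(BJ)/def2-SVP in the gas phase.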